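`C/[CH:3]=[N:8]\[C:7](C)=[C:4](/C)O`

Look at the ring of atoms in which the bonds change: C3, N8, C7 and C4. In the reactant `C/[CH:3]=[N:8]\[C:7](C)=[C:4](/C)O` these four atoms form an open chain. C3 is doubly bonded to N8, N8 is singly bonded to C7, and C7 is doubly bonded to C4, the carbon that carries the hydroxyl group and a methyl group. What has to happen for the product `C[CH:3]1[N:8]=[C:7](C)[C:4]1(C)O` to appear? The two ends of the chain must meet, so C4-C3 forms. Inside the chain the drawn bonds change places. C4-C7 drops to a single bond, C7-N8 rises to a double bond, and C3-N8 drops to a single bond. One bond forms and no bond breaks. At the saddle point the reacting atoms form a ring of four atoms.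

You now have the step. The saddle point and the minima on both sides of it were optimised at B3LYP-D3(BJ)/def2-SVP, and every other level named below is a single point on those geometries. Here are the questions to keep open. How high is the barrier for closing this chain? How does the number differ when the dispersion term is left out? What does another level with another basis set make of the same structures?

Before any energy, you need the convention: what follows is electronic energy at B3LYP-D3(BJ)/def2-SVP in the gas phase wherever nothing else is named, with each barrier counted from the minimum at the reactant end of the path.

Begin with the shifts. What is the part of the dispersion term? The calculation finds that at B3LYP-D3(BJ)/def2-SVP, in electronic energy, the D3(BJ) dispersion term moves the barrier, counted from the minimum at the reactant end of the path, by 0.0 kcal/mol, which counts as about the same. And the other level? Going from B3LYP-D3(BJ)/def2-SVP to ωB97M-V/def2-TZVP//B3LYP-D3(BJ)/def2-SVP, in electronic energy in the gas phase, moves the barrier, counted from the minimum at the reactant end of the path, by 0.4 kcal/mol, which counts as about the same.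

Now the barriers themselves, in the same order of levels. The geometry's own level comes out with a barrier of 38.8 kcal/mol in electronic energy above the minimum at the reactant end of the path at B3LYP-D3(BJ)/def2-SVP in the gas phase. Next you have a barrier of 38.8 kcal/mol in electronic energy above the minimum at the reactant end of the path at B3LYP/def2-SVP//B3LYP-D3(BJ)/def2-SVP in the gas phase. The third entry in your notes is a barrier of 38.4 kcal/mol in electronic energy above the minimum at the reactant end of the path at ωB97M-V/def2-TZVP//B3LYP-D3(BJ)/def2-SVP in the gas phase.

What about the energy between the two ends of the path? Here the optimisation level yields a reaction energy of 5.2 kcal/mol in electronic energy between the minima at the two ends of the path at B3LYP-D3(BJ)/def2-SVP in the gas phase. Beside it stands a reaction energy of 4.6 kcal/mol in electronic energy between the minima at the two ends of the path at B3LYP/def2-SVP//B3LYP-D3(BJ)/def2-SVP in the gas phase. The remaining single points return a reaction energy of -0.7 kcal/mol in electronic energy between the minima at the two ends of the path at ωB97M-V/def2-TZVP//B3LYP-D3(BJ)/def2-SVP in the gas phase.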